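`C1CO[B:8]([CH2:4][C:7]#[CH:2])O1.C[CH:3]=[O:9]`

Six atoms make up the ring in which the bonds change at the transition state: C2, C3, O9, B8, C4 and C7. The reaction as drawn is `C1CO[B:8]([CH2:4][C:7]#[CH:2])O1.C[CH:3]=[O:9]>>C[C@H:3]([CH:2]=[C:7]=[CH2:4])[O:9][B:8]1OCCO1`. As drawn, from left to right, this step is a propargylboration of an aldehyde, in which the far end of the triple bond takes the carbonyl carbon over a ring of six. Read from the structures, C2-C3 and B8-O9 are the two new bonds, and C4-B8 breaks. The triple bond C2-C7 drops to a double bond, C7-C4 rises to a double bond, and O9-C3 drops to a single bond.

So much the drawing tells. It leaves open how high the saddle point lies above the two starting molecules, and that height needs a careful definition before anyone quotes it. Is there one number for this barrier, or several? What kind of energy is meant, and counted from where? Throughout, barriers are counted from the separated molecules; unless something else is named they are given in electronic energy, in the gas phase, at ωB97M-V/def2-TZVP//B3LYP-D3(BJ)/def2-SVP.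

The plainest figure comes to begin with: the calculation gives a barrier of 7.7 kcal/mol in electronic energy above the separated molecules at ωB97M-V/def2-TZVP//B3LYP-D3(BJ)/def2-SVP in the gas phase. Can that figure stand alone? What does the zero-point energy do to it? With zero-point energy included, the saddle point has a barrier of 9.4 kcal/mol in electronic energy with zero-point energy above the separated molecules at ωB97M-V/def2-TZVP//B3LYP-D3(BJ)/def2-SVP in the gas phase. The next thing to ask for is the enthalpy. In enthalpy, the same saddle point carries a barrier of 7.9 kcal/mol in enthalpy above the separated molecules at ωB97M-V/def2-TZVP//B3LYP-D3(BJ)/def2-SVP in the gas phase.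

Then comes the free energy, and a sceptic has to ask which free energy. Taken with harmonic vibrations, the saddle point shows a barrier of 24.5 kcal/mol in free energy (harmonic, 1 atm) above the separated molecules at ωB97M-V/def2-TZVP//B3LYP-D3(BJ)/def2-SVP in the gas phase. How much of that hangs on the treatment of the low modes? A second treatment of those modes leaves a barrier of 23.7 kcal/mol in free energy (low modes after Grimme, 1 atm) above the separated molecules at ωB97M-V/def2-TZVP//B3LYP-D3(BJ)/def2-SVP in the gas phase.

One more choice remains open, and it concerns the reference state. The standard state of a free energy for dissolved molecules is the reference concentration at which each species is taken to be present. On that footing, the harmonic treatment yields a barrier of 22.6 kcal/mol in free energy (harmonic, 1 M) above the separated molecules at ωB97M-V/def2-TZVP//B3LYP-D3(BJ)/def2-SVP in the gas phase. With both choices made, the calculation arrives at a barrier of 21.8 kcal/mol in free energy (low modes after Grimme, 1 M) above the separated molecules at ωB97M-V/def2-TZVP//B3LYP-D3(BJ)/def2-SVP in the gas phase.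

Where does the step lead once the ring has opened again? The path has a reaction energy of -35.6 kcal/mol in electronic energy between the minima at the two ends of the path at B3LYP-D3(BJ)/def2-SVP in the gas phase. The same path has a reaction energy of -33.6 kcal/mol in electronic energy between the minima at the two ends of the path at ωB97M-V/def2-TZVP//B3LYP-D3(BJ)/def2-SVP in the gas phase.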